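`C[S:9]CC1OCCO1.C=CC[CH2:6][Br:5]`

Take nothing on trust: start with what is drawn. S9 carries a methyl group and a methylene group, and that methylene leads to a ring with two oxygen atoms. C6 carries Br5, two hydrogens and a methylene group, and that methylene leads on to a terminal double bond. The reaction as drawn is `C[S:9]CC1OCCO1.C=CC[CH2:6][Br:5]>>C=CC[CH2:6][S@+:9](C)CC1OCCO1.[Br-:5]`. As drawn, from left to right, this step is a bimolecular alkylation of a sulfide by an alkyl halide to a sulfonium salt. S9-C6 forms and C6-Br5 breaks; S9 ends with a positive formal charge and Br5 leaves as an anion.

From these structures one would expect a neutral sulfur to attack an unbranched primary carbon. The forecaster reasoned that such a carbon should be open to attack. The forecaster thought that the double bond should have a mild effect, and that the ring should exert no strong electronic influence. The forecaster argued that the polar continuum should ease the separating charges, and that the barrier should stay short of prohibitive. The forecaster assumed that both bond changes would pass through one saddle point with no intermediate. The forecaster reasoned that a neutral nucleophile giving charged species should place the transition state late, and that C6-Br5 should change before S9-C6.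

First the terms. Barriers are counted from the complex of the two partners; unless something else is named they are given in electronic energy, in a conductor-like polarizable continuum model of acetonitrile, at B3LYP-D3(BJ)/ma-def2-SVP (with p functions on hydrogen); the geometries were optimised in that medium too. Bond orders need a definition too: the charges are IAO charges and the bond orders are of Wiberg's kind, in the IAO basis.

Where, exactly, does the transition state stand? The transition state lies at 47% of the stretch of the path in which the bonds change. And at that point, how far apart are S9 and C6, and C6 and Br5? 47% into the stretch of the path in which the bonds change, the electronic energy at B3LYP-D3(BJ)/ma-def2-SVP (with p functions on hydrogen) in a conductor-like polarizable continuum model of acetonitrile stands at 15.6 kcal/mol above the complex of the two partners; S9-C6 is 2.52 Å long (bond order 0.37), C6-Br5 is 2.56 Å long (0.44).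

How high is the barrier at a second level? The climb comes out as a barrier of 21.3 kcal/mol in electronic energy above the complex of the two partners at ωB97M-V/def2-TZVP//B3LYP-D3(BJ)/ma-def2-SVP (with p functions on hydrogen) in a conductor-like polarizable continuum model of acetonitrile. Beside it stands a barrier of 15.6 kcal/mol in electronic energy above the complex of the two partners at B3LYP-D3(BJ)/ma-def2-SVP (with p functions on hydrogen) in a conductor-like polarizable continuum model of acetonitrile. The blind forecast of 22.0 kcal/mol for the barrier in electronic energy above the complex of the two partners at B3LYP-D3(BJ)/ma-def2-SVP (with p functions on hydrogen) in a conductor-like polarizable continuum model of acetonitrile was 6.4 kcal/mol too high. On the character of the transition state, the blind forecast that the transition state would be late does not hold: the two forming and breaking bonds have made 46% of their change in bond order at the transition state, on average: by that measure (under 40% early, over 60% late) it is central; where it lies on the way, in per cent of the stretch, is another measure.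

How do S9-C6 and C6-Br5 look further along the path? 75% into the stretch of the path in which the bonds change, the electronic energy at B3LYP-D3(BJ)/ma-def2-SVP (with p functions on hydrogen) in a conductor-like polarizable continuum model of acetonitrile stands at 10.1 kcal/mol above the complex of the two partners; S9-C6 is 2.22 Å long (bond order 0.70), C6-Br5 is 2.82 Å long (0.15). At 75% of that stretch the path is not yet at its end: the energy there lies 19.5 kcal/mol above the minimum at the product end of the path. The calculation gives a -9.4 kcal/mol reaction energy in electronic energy between the minima at the two ends of the path at B3LYP-D3(BJ)/ma-def2-SVP (with p functions on hydrogen) in a conductor-like polarizable continuum model of acetonitrile.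

Does S9-C6 change ahead of C6-Br5, or the reverse? The blind forecast that C6-Br5 would change before S9-C6 along the path has the numbers leaning in its favour: they put C6-Br5 ahead, though not by enough on every measure for a firm call. And how many stages does the path run in? The forecast that the path would run in one stage holds: the path has a single stage.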